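What could the forecaster see, and what stayed hidden from it? It had the structures and the bonds that change, and it had no number from the calculation. The step as drawn is `C/[CH:8]=[CH:2]/[CH:6]=[CH:1]\[CH2:7]c1ccccc1>>C[CH2:8]/[CH:2]=[CH:6]\[CH:1]=[CH:7]\c1ccccc1`.

The step drawn here, read from left to right, is a [1,5]-sigmatropic hydrogen shift.

The drawing settles a few things. H7 is bonded to C7, which also carries the phenyl ring, and C7 is joined to C1. The chain runs on through C6 and C2 to C8, which carries the methyl group. H7-C7 breaks and H7-C8 forms. C7-C1 and C6-C2 rise to double bonds, while C1-C6 and C2-C8 drop to single bonds.

What can be argued from the drawing alone? The forecaster reasoned that the phenyl group on C7 should weaken the bond to H7 slightly. It expected the ring to end up in conjugation with the new diene in the product, and it judged that the step should be exothermic. The forecaster concluded that these effects should trim the barrier somewhat below that of a simple diene. It expected both partial bonds to H7 to be stretched at the transition state. The forecaster reasoned that a downhill step should pull the transition state toward the reactant side, so the breaking H7-C7 bond would be a little shorter than the forming H7-C8 bond. It concluded that the transition state would be central.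

Each of these claims needs its own number, and any energy needs its footing. Here the level is B3LYP-D3(BJ)/def2-TZVP//B3LYP-D3(BJ)/def2-SVP in the gas phase, energies are told in electronic energy and a barrier is measured from the reactant at its lowest located minimum, save where something else is named.

How high is the step? The calculation gives a barrier that comes to 34.3 kcal/mol in electronic energy above the reactant at its lowest located minimum at B3LYP-D3(BJ)/def2-TZVP//B3LYP-D3(BJ)/def2-SVP in the gas phase. The blind forecast of 33.0 kcal/mol for the barrier in electronic energy above the reactant at its lowest located minimum at B3LYP-D3(BJ)/def2-TZVP//B3LYP-D3(BJ)/def2-SVP in the gas phase came out 1.3 kcal/mol too low, which counts as a hit.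

What separates the two ends of the path? In the calculation they differ, with a reaction energy that comes to -3.4 kcal/mol in electronic energy between the reactant and the product, each at its lowest located minimum at B3LYP-D3(BJ)/def2-TZVP//B3LYP-D3(BJ)/def2-SVP in the gas phase.

How long are the two partial bonds? The bond that breaks opens the path with H7-C7 measuring 1.10 Å at the reactant end of the path, and then comes H7-C7 measuring 1.43 Å at the transition state. The forecast of 1.40 Å for H7-C7 came out 0.03 Å too short, which counts as a hit. The path closes on H7-C8 measuring 1.10 Å at the product end of the path, and the forming bond has H7-C8 measuring 1.45 Å at the transition state. The forecast of 1.45 Å for H7-C8 came out exactly right, which counts as a hit.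

Lengths alone leave open how far each bond has come, and a sceptic wants a second measure. The bond orders are of Wiberg's kind, in the IAO basis and the charges are IAO charges, at B3LYP-D3(BJ)/def2-SVP.

What happens to the charge on the travelling hydrogen? The path starts with 0.14 e on H7 at the reactant end of the path, and next comes 0.14 e on H7 at the transition state. The carbon that gives it up starts with -0.25 e on C7 at the reactant end of the path, and next comes -0.20 e on C7 at the transition state. The carbon that receives it starts with -0.12 e on C8 at the reactant end of the path, and next comes -0.18 e on C8 at the transition state.

What do the bonds themselves look like at the saddle point? The two bonds to hydrogen have an H7-C8 bond order of 0.45 and an H7-C7 bond order of 0.46. Along the carbon chain the optimised structure has a C7-C1 bond order of 1.31 and a C6-C2 bond order of 1.43. Beside them stand a C1-C6 bond order of 1.49 and a C2-C8 bond order of 1.37.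

How far has each bond to hydrogen travelled? H7-C8 has made 47% of its change in bond order, and H7-C7 has made 51% of its change in bond order. On average the two forming and breaking bonds stand at 49% of their change in bond order, with a synchronicity of 0.96 at the transition state. The blind forecast that the transition state would be central holds: this is a central transition state.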